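`N#Cc1cccc([C:9]#[CH:6])c1.C[S:3][OH:5]>>C[S@:3](/[CH:6]=[CH:9]/c1cccc(C#N)c1)=[O:5]`

`FC(F)(F)[C:9]#[CH:6].C[S:3][OH:5]>>C[S@@:3](/[CH:6]=[CH:9]/C(F)(F)F)=[O:5]`

Each of the two reactions drawn here, read from left to right, is a syn addition of a sulfenic acid to an alkyne over five centres, giving the vinyl sulfoxide.

What stays the same in both reactions is the sulfenic acid: a methyl group on sulfur S3, S3 bonded to oxygen O5, and O5 carrying hydrogen H5. The alkyne end stays the same as well: a terminal triple bond between C6, which keeps its own hydrogen, and the inner carbon C9. On the bench drawing, two bonds form and one breaks, for both reactions alike. C6-S3 forms, tying the sulfur to the terminal carbon. C9-H5 forms, putting the acid's hydrogen on the inner carbon. O5-H5 breaks, and O5 stays on sulfur as the sulfoxide oxygen. C9-C6 is drawn triple on the left and double on the right, and S3-O5 single on the left and double on the right.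

The one group that is changed sits directly on C9, an atom that gains a bond. In the 3-cyanophenyl member it is a benzene ring with a cyano group meta to the alkyne. In the trifluoromethyl member it is a carbon with three fluorine atoms. Each product is a vinyl sulfoxide, with the methylsulfinyl group on C6 and the changed group on C9, the two trans across the double bond.

Both kinds of energy rest on the geometries computed at B3LYP-D3(BJ)/def2-SVP, and the harmonic frequencies are computed there too; all barriers here come from one level, B3LYP-D3(BJ)/def2-SVP, in the gas phase; the zero of both barriers is the separated molecules; gaps of 1.0 kcal/mol or less are left uncalled; for the free energies every molecule counts as an ideal gas at 1 atm and 298.15 K; two freely moving molecules have become one body at the saddle point, which trades translation and rotation for vibration, and the free energy counts this trade where the electronic energy does not.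

In electronic energy the barrier is 8.7 kcal/mol for the 3-cyanophenyl member and 3.3 kcal/mol for the trifluoromethyl member; the gap is 5.4 kcal/mol, and the lower barrier is the trifluoromethyl member's.

The 3-cyanophenyl member comes to a barrier of 18.9 kcal/mol in free energy, the trifluoromethyl member to one of 14.1 kcal/mol; the trifluoromethyl member's is the lower by 4.8 kcal/mol.

The barriers move by +10.2 kcal/mol for the 3-cyanophenyl member and by +10.8 kcal/mol for the trifluoromethyl member between electronic energy and free energy: the gap (the trifluoromethyl member's barrier less the 3-cyanophenyl member's) goes from -5.4 kcal/mol to -4.8 kcal/mol and so moves by 0.6 kcal/mol.

For the 274 pairs counted in this class, which 197 reactions make up, barriers move by 10.3 kcal/mol in the median, gaps by 0.3 kcal/mol, each taken without its sign; in eight of ten pairs the gap moves by 0.7 kcal/mol at most; where the gap is called in electronic energy, in 119 pairs, the order holds in free energy in 101, turns in none and is too close to call in 18; this pair is one of those counted.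

For a further pair of this class, the gap in electronic energy carries over to free energy as it is, within 0.7 kcal/mol in eight cases of ten; the barriers themselves move at least twice as far: 10.3 kcal/mol in the median against 0.3 kcal/mol; these numbers are on the change of the kind of energy alone, not on how true the harmonic treatment is.

The gap of this pair moves by 0.6 kcal/mol, which lies within the 0.7 kcal/mol that covers eight cases of ten; and the order stands: the lower barrier is the trifluoromethyl member's in electronic energy and in free energy.

How often such an estimate holds was counted on some computed cases of the class; for further cases it may hold less often.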